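`C[C@H:2]([CH:7]=O)[CH2:8][OH:6]`

What does exchanging the methyl group on C2 of `C[C@H:2]([CH:7]=O)[CH2:8][OH:6]` for the ethynyl group of `C#C[C@H](C=O)CO` do to the step that splits each reactant into an alkene and formic acid?

The two reactants are built alike. C2 carries the varied group, a hydrogen, the aldehyde carbon C7 and the methylene carbon C8, and C8 carries the hydroxyl oxygen O6. The varied group sits on a reacting atom itself. In the step, O6-C7 forms, C2-C7 breaks, C8-O6 breaks and C2-C8 rises to a double bond, and C2, C7, O6 and C8 form a ring of four atoms at the transition state. The products are `O=CO` with `C=CC` from the methyl member and `C#CC=C` from the ethynyl member.

The forecaster reasoned that the electron pair of the breaking C2-C7 bond would be pushed onto C2, and that the group there would matter in two ways: by how well it bore the growing negative charge and by how well it conjugated with the forming C2-C8 double bond. The ethynyl group should help on both counts: it would withdraw electron density from C2, and it would conjugate with the new double bond. The methyl group would do the opposite: it should release electrons weakly into C2, and it should offer the new double bond much weaker stabilisation. The forecaster expected the ethynyl member to have the lower barrier, and it expected a gap from conjugation partly developed at the transition state.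

Barriers are counted from the minimum at the reactant end of the path; unless something else is named they are given in electronic energy, in the gas phase, at ωB97M-V/def2-TZVP//B3LYP-D3(BJ)/def2-SVP. On the direction of the effect, the blind forecast that the ethynyl member would have the lower barrier holds: the barrier in electronic energy above the minimum at the reactant end of the path at ωB97M-V/def2-TZVP//B3LYP-D3(BJ)/def2-SVP in the gas phase for the methyl member, 62.4 kcal/mol, is higher than that for the ethynyl member, 59.8 kcal/mol. The blind forecast of 4.0 kcal/mol for the gap by which the ethynyl member would lie below the other, both barriers taken in electronic energy above the minimum at the reactant end of the path at ωB97M-V/def2-TZVP//B3LYP-D3(BJ)/def2-SVP in the gas phase, came out 1.4 kcal/mol too large, which counts as a hit. In the calculation, the barrier in electronic energy above the minimum at the reactant end of the path at ωB97M-V/def2-TZVP//B3LYP-D3(BJ)/def2-SVP in the gas phase of the ethynyl member lies 2.6 kcal/mol below that of the methyl member.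

What happens at the two transition states? The bond orders are of Wiberg's kind, in the IAO basis, at B3LYP-D3(BJ)/def2-SVP. The varied group stands on C2. The bond to look at next is C2-C7. The share of its change in bond order that C2-C7 has made at the transition state of the ethynyl member, 60%, is larger than that at the transition state of the methyl member, 45%. C8 and O6 share the other bond that breaks. The share of its change in bond order that O6-C8 has made at the transition state of the ethynyl member, 50%, is smaller than the share of its change in bond order that C8-O6 has made at the transition state of the methyl member, 61%. Each member's bonds can also be set against one another. Inside the methyl member, C8-O6 and O6-C7 are about equally far along at the transition state of the methyl member, and at the transition state of the methyl member, C8-O6 is further along than C2-C7. At the transition state of the ethynyl member, C2-C7 and O6-C7 are about equally far along.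

The remaining measures of the transition state come next. The two members are about the same in the mean share of their change in bond order that the three forming and breaking bonds have made, the share of its change in bond order that O6-C7 has made and the synchronicity, all at the transition state, and the transition state is central in both members.

The end of the path comes next. The reaction energy in electronic energy between the minima at the two ends of the path at ωB97M-V/def2-TZVP//B3LYP-D3(BJ)/def2-SVP in the gas phase for the ethynyl member, -4.7 kcal/mol, is lower than that for the methyl member, 0.7 kcal/mol.

Does the progress of C2-C7 at the transition state go along with the barrier in this pair?

In this pair the lower barrier in electronic energy above the minimum at the reactant end of the path at ωB97M-V/def2-TZVP//B3LYP-D3(BJ)/def2-SVP in the gas phase goes with the larger share of its change in bond order that C2-C7 has made at the transition state.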